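What lay before the forecaster were the structures alone: the two sides of the step, the bonds that change, the level and the medium. No energy, length or charge of the calculation was in its view. The drawn step is `Cn1cc(OC(F)(F)F)[n:7][c:8]1[N:1]=[N+:6]=[N-:5]>>Cn1cc(OC(F)(F)F)[n:7]2[c:8]1[n:1][n:6][n:5]2`. As drawn, from left to right, this step is an azide-tetrazole ring closure.

The left side is a five-membered ring with two nitrogens. One of them bears a methyl group, and the other is N7, which carries no substituent. C8 lies between the two nitrogens and holds the azide chain through N1. The chain runs on through N6 to the terminal nitrogen N5. The carbon bonded to N7 on its other side bears the trifluoromethoxy group, and the remaining ring carbon bears a hydrogen. On the right side N5 is bonded to N7, and N7-N5 is the new bond. No bond is drawn as breaking. The right side is a bicycle of two five-membered rings that share one carbon-nitrogen edge.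

The forecaster reasoned that the lone pair on N7 would attack N5. It reasoned that the height of the barrier should depend mainly on the nucleophilicity of N7. The forecaster argued that the trifluoromethoxy group would lower the electron density on N7 by induction and should raise the barrier somewhat. The forecaster thought that the methyl group on the other ring nitrogen would push density into the ring and partly compensate. It judged that the imidazole ring would leave N7 a reasonably good nucleophile, and it concluded that closure should be feasible. The forecaster concluded that a single figure for the barrier could be named from this balance. The forecaster assumed that N7 and N5 would have to approach from a nonbonded separation to a bonding one. It expected the forming bond at the transition state to lie roughly midway between those two ends, and it concluded that the transition state would be central.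

The calculation finds a saddle point with a single imaginary frequency of 313i cm-1. The path runs in one stage. The height of that saddle point comes next, and what follows is electronic energy at ωB97M-V/def2-TZVP on geometries from B3LYP-D3(BJ)/def2-SVP in the gas phase wherever nothing else is named, with each barrier counted from the reactant at its lowest located minimum. The calculation puts the closure at a barrier of 26.4 kcal/mol in electronic energy above the reactant at its lowest located minimum at ωB97M-V/def2-TZVP//B3LYP-D3(BJ)/def2-SVP in the gas phase. The blind forecast of 24.0 kcal/mol for the barrier in electronic energy above the reactant at its lowest located minimum at ωB97M-V/def2-TZVP//B3LYP-D3(BJ)/def2-SVP in the gas phase was 2.4 kcal/mol too low. The two sides of the step differ by a reaction energy of 11.4 kcal/mol in electronic energy between the separate, relaxed molecules of the two sides at ωB97M-V/def2-TZVP//B3LYP-D3(BJ)/def2-SVP in the gas phase.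

Turning to the geometry, the optimised structure has N7-N5 measuring 1.84 Å at the transition state. The forecast of 1.95 Å for N7-N5 was 0.11 Å too long, which counts as a hit. The closed bicycle has N7-N5 measuring 1.36 Å at the product end of the path.

For the electrons, the charges are IAO charges and the bond orders are of Wiberg's kind, in the IAO basis, at B3LYP-D3(BJ)/def2-SVP. The two atoms that join carry -0.38 e on N7 at the reactant end of the path and -0.12 e on N5. Then come -0.22 e on N7 at the transition state and -0.06 e on N5. The bonds of the reacting chain show a bond order of 0.57 for N7-N5, a bond order of 1.23 for C8-N1 and a bond order of 1.99 for N6-N5. N7-N5 stands at 49% of its change in bond order. The blind forecast that the transition state would be central holds: the transition state is central.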